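Student: Which bonds have to be made and broken in `COC(=O)[c:8]1c(=O)o[cH:7][cH:3][cH:5]1.C/[CH:1]=[CH:4]/Br>>COC(=O)[C@@:8]12C(=O)O[C@@H:7]([CH:3]=[CH:5]1)[C@H:4](Br)[C@H:1]2C`, and what reaction energy goes with them?

Tutor: Two bonds have to be made, C8-C1 and C7-C4, and the drawing breaks no bond outright. As drawn, from left to right, this step is a Diels-Alder reaction of a 2-pyrone with an alkene. The pyrone, `COC(=O)[c:8]1[cH:5][cH:3][cH:7]oc1=O`, has a ring of C8, C5, C3, C7, the ring oxygen and the lactone carbonyl carbon, with double bonds drawn at C8-C5 and C3-C7. A methyl ester group stands on C8, and C7 carries one hydrogen and is bonded to the ring oxygen. The alkene, `C/[CH:1]=[CH:4]/Br`, has C1 and C4 as its double-bonded carbons, drawn trans; C1 carries a methyl group and C4 a bromine atom, and each also carries one hydrogen. On the product side stands one molecule, `COC(=O)[C@:8]12[CH:5]=[CH:3][C@H:7](OC1=O)[C@H:4](Br)[C@H:1]2C`. C1-C4 drops to a single bond, C8-C5 drops to a single bond and C3-C7 drops to a single bond, while C5-C3 rises to a double bond. C8 and C7 are now bridgeheads joined by three bridges: C5 and C3, the lactone carbonyl carbon with the ring oxygen, and C1 and C4. C8, C7, C4 and C1 are stereocentres as drawn, and C8 carries no hydrogen.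

Both reaction energies are taken between the separate, relaxed molecules of the two sides, the reactant side's energy being taken off the product side's; energies, geometries and harmonic frequencies alike come from B3LYP-D3(BJ)/def2-SVP, gas phase; in this class two molecules become one; each species counts as an ideal gas at 1 atm, 298.15 K. This step has an electronic reaction energy of -26.3 kcal/mol; in free energy it stands at -6.9 kcal/mol: a correction of +19.4 kcal/mol. The entropy term alone comes to +16.1 kcal/mol: the product is one molecule where two moved and turned freely, and that motion is now vibration; the remaining +3.3 kcal/mol of the correction comes from zero-point energy and thermal enthalpy. Taking every class together, over 22,021 computed steps in which two molecules become one, none larger than 28 non-hydrogen atoms, the middle one of the corrections is +18.1 kcal/mol; four in five stay between +16.1 kcal/mol and +19.7 kcal/mol; without a class to go by, the estimate is the electronic reaction energy plus 18.1 kcal/mol, give or take 2.0 kcal/mol. That margin comes from the classes counted, most of them cycloadditions, and does not hold for every class: many steps that join two molecules add only about 15 kcal/mol. +18.8 kcal/mol is the median correction of 317 counted steps of this one class; four in five of them lie from +18.1 kcal/mol to +19.5 kcal/mol; the step told here stands inside that range. The class's rule gives a further step's reaction energy in free energy as its electronic reaction energy plus 18.8 kcal/mol, give or take 0.7 kcal/mol, as far as that range reaches from the median; neither margin says how accurate a reaction energy is at this level: each measures the spread of the correction. Worked on this step, the rule by the count of molecules gives -8.2 kcal/mol; computed: -6.9 kcal/mol; 1.3 kcal/mol apart, inside the count's margin of 2.0 kcal/mol. The class's rule on this step: -26.3 kcal/mol plus 18.8 kcal/mol gives -7.5 kcal/mol, 0.6 kcal/mol from the computed -6.9 kcal/mol, inside the class's margin of 0.7 kcal/mol; of the two the class's rule lands nearer.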